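I start from the drawing: `[CH:2]#[N+:3][CH2-:7].COC(=O)C[C:1]#[CH:8]>>COC(=O)C[C:1]1=[CH:8][CH2:7][N:3]=[CH:2]1`. The forecaster's first thought was that the two end carbons C7 and C2 should play different roles, with C7 as a nucleophilic, carbanion-like terminus and C2 as an electrophilic nitrile carbon, but this assignment is probably mistaken, since the nitrile carbon is usually the more nucleophilic end of a simple nitrile ylide.

As drawn, from left to right, this step is a 1,3-dipolar cycloaddition of a nitrile ylide to an alkyne. Partner A is `[CH:2]#[N+:3][CH2-:7]`, which bears C2, N3 and C7, and partner B is `[CH:8]#[C:1]CC(=O)OC`, which bears C1 and C8. I read the drawing before anything else. Two bonds must form, C2-C1 and C7-C8. C1 carries the methylene linked to the ester group. C8 carries only hydrogen. The product holds a five-membered ring.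

Now I follow the forecaster's line, step by step. The forecaster reasoned that an ester one carbon removed could act on the alkyne orbitals only weakly. It judged the alkyne essentially unactivated. It expected the ylide to donate into the empty orbital of the alkyne. It expected the larger coefficient of that orbital on the unsubstituted carbon C8. On the forecaster's premise about the two end carbons, C7 should then lead the attack on C8. The forecaster pictured C7-C8 noticeably shorter than C2-C1 at the transition state, with C2-C1 lagging and still long. It reasoned that so reactive a dipole and so strongly exothermic a step should put the transition state early. It expected both forming bonds to stay well above their product lengths. For the barrier, it expected the reactive dipole to keep the climb down and the unactivated alkyne to push the other way.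

That is the whole forecast. I turn to the calculation and take the distances one at a time.

The optimised transition state has C2-C1 at 2.45 Å at the transition state. The forecast of 2.55 Å for C2-C1 was 0.10 Å too long, which counts as a hit. The other forming bond comes next, and the calculation places C7-C8 at 2.44 Å. The forecast of 2.25 Å for C7-C8 was 0.19 Å too short. I set the two side by side. C2-C1 at the transition state, 2.45 Å, and C7-C8, 2.44 Å, are about the same. For scale, I look at where these bonds end up, and the path closes with C2-C1 at 1.48 Å at the product end of the path and C7-C8 at 1.50 Å.

I move from distances to electrons. The charges are IAO charges and the bond orders are of Wiberg's kind, in the IAO basis, at B3LYP-D3(BJ)/def2-SVP. The saddle point carries C2-C1 with a bond order of 0.21 at the transition state and C7-C8 with a bond order of 0.22. The bonds that were already there come next, with C1-C8 with a bond order of 2.64 and N3-C7 with a bond order of 1.47.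

Charge is my next question, and I compare each atom with its own starting value. The path opens with a charge of -0.23 e on C2 at the reactant end of the path, and the saddle point has a charge of -0.13 e on C2 at the transition state. The other end of the chain starts with a charge of -0.27 e on C7 at the reactant end of the path and reaches a charge of -0.22 e on C7 at the transition state. Across the two molecules, partner A has given up 0.10 e of charge at the transition state, and partner B has taken up 0.10 e of charge at the transition state.

Now I ask where on the path this point stands. C2-C1 stands at 19% of its change in bond order at the transition state, and C7-C8 stands at 22% of its change in bond order. On average the two forming bonds stand at 20% of their change in bond order. At the transition state, C7-C8 and C2-C1 are about equally far along. Along the path the bonds change in one stage. The blind forecast that the transition state would be early holds: this is an early transition state.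

Only the energies remain. What follows is free energy (low modes after Grimme, 1 atm) at ωB97M-V/def2-TZVP on geometries from B3LYP-D3(BJ)/def2-SVP in the gas phase, with each barrier counted from the complex of the two partners, wherever nothing else is named. The step as a whole carries a -83.8 kcal/mol reaction energy between the minima at the two ends of the path, in free energy (low modes after Grimme, 1 atm) at ωB97M-V/def2-TZVP//B3LYP-D3(BJ)/def2-SVP in the gas phase. To get there, the system has to pass a barrier that comes to 14.2 kcal/mol above the complex of the two partners, in free energy (low modes after Grimme, 1 atm) at ωB97M-V/def2-TZVP//B3LYP-D3(BJ)/def2-SVP in the gas phase. The blind forecast of 13.0 kcal/mol for the barrier in free energy (low modes after Grimme, 1 atm) above the complex of the two partners at ωB97M-V/def2-TZVP//B3LYP-D3(BJ)/def2-SVP in the gas phase was 1.2 kcal/mol too low, which counts as a hit.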